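The bonds to be made and broken can be read from the reaction as drawn, `C/[N:9]=[N+:2](\C)[N-:5]C(=O)C(F)(F)F.c1cc([C:3]#[CH:7])co1>>C[N:9]1[N:2](C)[N:5](C(=O)C(F)(F)F)[CH:7]=[C:3]1c1ccoc1`. Two bonds form, N9-C3 and N5-C7, and no bond breaks as drawn. N9-N2 drops to a single bond, and C3-C7 drops to a double bond. N2-N5 is drawn as a single bond on both sides.

One reactant, `C/[N:9]=[N+:2](\C)[N-:5]C(=O)C(F)(F)F`, is an open chain of three nitrogen atoms. N9 carries a methyl group and is joined by a double bond to N2. N2 carries the second methyl group and a formal positive charge. N5 carries a formal negative charge and the trifluoroacetyl group. The other reactant, `[CH:7]#[C:3]c1ccoc1`, is a terminal alkyne: C7 carries the hydrogen, and C3 is joined to a furan ring through a ring carbon that has no bond to the ring oxygen.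

The two ends of the chain, N9 and N5, are the nitrogen atoms that take on a new partner, while the middle atom N2 takes on none. The drawn product settles the pairing: N9, with its methyl group, is joined to C3, the carbon bearing the furan ring, and N5, with its trifluoroacetyl group, is joined to C7, the carbon that keeps its hydrogen.

The product, `C[N:9]1[C:3](c2ccoc2)=[CH:7][N:5](C(=O)C(F)(F)F)[N:2]1C`, contains a ring of five atoms, three nitrogens in a row and two carbons, and it is drawn with no formal charges. C3 ends up with three neighbours: C7, N9 and the furan carbon. C7 has C3, N5 and its hydrogen. The furan ring, both methyl groups and the trifluoroacetyl group stay attached as drawn on both sides of the arrow. At the saddle point, the reacting atoms N9, N2, N5, C3 and C7 form a ring of five atoms.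

Each number in a solvent rests on single points at the gas-phase geometries, in electronic energy at B3LYP-D3(BJ)/def2-SVP, and is set against the gas phase; the barrier is counted from the complex of the two partners; up to 0.5 kcal/mol counts as about the same. In the calculation the step has a barrier of 14.7 kcal/mol in the gas phase. In the conductor-like model acetonitrile raises the barrier by 2.1 kcal/mol and toluene raises it by 1.1 kcal/mol. In SMD acetonitrile raises the barrier by 2.2 kcal/mol and toluene raises it by 0.5 kcal/mol: the second counts as about the same as in the gas phase. The two continuum models part most for toluene: SMD gives a barrier 0.6 kcal/mol lower than the conductor-like model. Charges are IAO charges. The labelled atoms are N9, N2 and N5 of the nitrogen chain and C3 and C7 of the alkyne; at them N9-C3 and N5-C7 form, N9-N2 drops to a single bond and C3-C7 drops to a double bond. The labelled atoms bear 0.29 e less charge, whatever its sign, at the transition state than at the reactant end of the path. In every 100 steps computed alike whose labelled atoms bear over 0.10 e less charge, signs aside, at the transition state, acetonitrile in the conductor-like model lowers the barrier in 31, raises it in 34 and leaves it about the same in 35: this step belongs to the 34 with the higher barrier; in SMD acetonitrile raises this step's barrier.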